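`Cl/[CH:3]=[CH:6]/[CH:5]=[O:7].CO/[CH:1]=[CH:8]\C`

A chlorine atom sits on C3, at the end of the unsaturated chain of an aldehyde whose carbonyl group is C5 and O7. In the partner, a methoxy group sits on C1 and a methyl group on C8, the two carbons of its double bond. The step as drawn is `Cl/[CH:3]=[CH:6]/[CH:5]=[O:7].CO/[CH:1]=[CH:8]\C>>CO[C@H:1]1[O:7][CH:5]=[CH:6][C@H:3](Cl)[C@H:8]1C`. As drawn, from left to right, this step is a hetero-Diels-Alder reaction of a heterodiene with an alkene. Two bonds form, C3-C8 and O7-C1, and a six-membered ring closes that holds C1, O7, C5, C6, C3 and C8. C3-C6, C5-O7 and C8-C1 each drops to a single bond, and C6-C5 rises to a double bond.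

The saddle point and the minima on both sides were optimised at B3LYP-D3(BJ)/def2-SVP, and every other level here is a single point on those geometries. At that saddle point the reacting atoms form a ring of six atoms, and the transition state is exo. How high is the barrier at the geometry's own level? How far does that number differ at each of the other levels, and in which direction? For all that follows, unless something else is named, barriers are counted from the separated molecules and given in electronic energy, in the gas phase, at B3LYP-D3(BJ)/def2-SVP.

Exchanging the basis set comes first: in electronic energy in the gas phase, the change from B3LYP-D3(BJ)/def2-SVP to B3LYP-D3(BJ)/6-31G(d)//B3LYP-D3(BJ)/def2-SVP moves the barrier, counted from the separated molecules, by 0.5 kcal/mol: the two values count as about the same. The next level keeps that basis set: in electronic energy in the gas phase, the change from B3LYP-D3(BJ)/def2-SVP to B3LYP/6-31G(d)//B3LYP-D3(BJ)/def2-SVP raises the barrier, counted from the separated molecules, by 9.0 kcal/mol. Another functional on that basis set comes next: in electronic energy in the gas phase, the change from B3LYP-D3(BJ)/def2-SVP to M06-2X/6-31G(d)//B3LYP-D3(BJ)/def2-SVP raises the barrier, counted from the separated molecules, by 3.8 kcal/mol. Back on the geometry's own basis set, in electronic energy in the gas phase, the change from B3LYP-D3(BJ)/def2-SVP to ωB97X-D/def2-SVP//B3LYP-D3(BJ)/def2-SVP raises the barrier, counted from the separated molecules, by 4.4 kcal/mol. The remaining level brings another functional and another basis set: in electronic energy in the gas phase, the change from B3LYP-D3(BJ)/def2-SVP to ωB97M-V/def2-TZVP//B3LYP-D3(BJ)/def2-SVP raises the barrier, counted from the separated molecules, by 7.8 kcal/mol.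

What, then, are the barriers themselves? The geometry's own level has a 10.4 kcal/mol barrier at B3LYP-D3(BJ)/def2-SVP in the gas phase, in electronic energy, above the separated molecules. With the basis set exchanged, the calculation gives a 10.9 kcal/mol barrier at B3LYP-D3(BJ)/6-31G(d)//B3LYP-D3(BJ)/def2-SVP in the gas phase, in electronic energy, above the separated molecules. The next level in the sequence carries a 19.4 kcal/mol barrier at B3LYP/6-31G(d)//B3LYP-D3(BJ)/def2-SVP in the gas phase, in electronic energy, above the separated molecules. Another functional on that basis set comes to a 14.2 kcal/mol barrier at M06-2X/6-31G(d)//B3LYP-D3(BJ)/def2-SVP in the gas phase, in electronic energy, above the separated molecules. The geometry's own basis set then carries a 14.8 kcal/mol barrier at ωB97X-D/def2-SVP//B3LYP-D3(BJ)/def2-SVP in the gas phase, in electronic energy, above the separated molecules. The remaining level stands at an 18.2 kcal/mol barrier at ωB97M-V/def2-TZVP//B3LYP-D3(BJ)/def2-SVP in the gas phase, in electronic energy, above the separated molecules.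

Now the reaction energies, taken in the same sequence. The geometry's own level has a reaction energy of -38.0 kcal/mol at B3LYP-D3(BJ)/def2-SVP in the gas phase, in electronic energy, between the separate, relaxed molecules of the two sides. The exchanged basis set brings a reaction energy of -38.1 kcal/mol at B3LYP-D3(BJ)/6-31G(d)//B3LYP-D3(BJ)/def2-SVP in the gas phase, in electronic energy, between the separate, relaxed molecules of the two sides. Next in the sequence stands a reaction energy of -29.6 kcal/mol at B3LYP/6-31G(d)//B3LYP-D3(BJ)/def2-SVP in the gas phase, in electronic energy, between the separate, relaxed molecules of the two sides. Another functional on that basis set comes to a reaction energy of -45.1 kcal/mol at M06-2X/6-31G(d)//B3LYP-D3(BJ)/def2-SVP in the gas phase, in electronic energy, between the separate, relaxed molecules of the two sides. Back on the geometry's own basis set, the calculation arrives at a reaction energy of -43.0 kcal/mol at ωB97X-D/def2-SVP//B3LYP-D3(BJ)/def2-SVP in the gas phase, in electronic energy, between the separate, relaxed molecules of the two sides. The series closes with a reaction energy of -38.4 kcal/mol at ωB97M-V/def2-TZVP//B3LYP-D3(BJ)/def2-SVP in the gas phase, in electronic energy, between the separate, relaxed molecules of the two sides.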